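Which bonds have to be made and broken in `C1CC1[C:2]([CH:10]=[C:4]=[O:6])=[O:3].CO[C:9]#[CH:5]>>CO[c:9]1[c:4](=[O:6])[cH:10][c:2](C2CC2)[o:3][cH:5]1`?

As drawn, from left to right, this step is a [4+2] cycloaddition of an alpha-oxoketene with an alkyne to a 4H-pyran-4-one.

Two bonds have to be made, O3-C5 and C4-C9, and no bond is broken. The ketene `[O:6]=[C:4]=[CH:10][C:2](=[O:3])C1CC1` carries a cyclopropyl ring on the ketone carbon C2, which is double-bonded to O3 and singly bonded to C10. C10 bears one hydrogen and is double-bonded to C4, and C4 is double-bonded to O6. The alkyne `[CH:5]#[C:9]OC` has a methoxy group on C9 and a hydrogen on its terminal carbon C5. O3 bonds to C5, and C4 bonds to C9, the carbon with the methoxy group. As drawn, O3-C2 drops to a single bond, C2-C10 rises to a double bond, C10-C4 drops to a single bond, and C5-C9 drops to a double bond. The product `CO[c:9]1[cH:5][o:3][c:2](C2CC2)[cH:10][c:4]1=[O:6]` has a six-membered ring, made up of O3, C2, C10, C4, C9 and C5.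

All barriers rest on electronic energies from B3LYP-D3(BJ)/def2-SVP; a solvent model enters by single points alone, on the geometries optimised in the gas phase; each barrier stands above the separated molecules.

The barrier of this step is 17.4 kcal/mol in the gas phase, 19.0 kcal/mol in a conductor-like polarizable continuum model of toluene: a change of +1.6 kcal/mol.

Taking the 277 counted steps of the class together, a median shift of +1.4 kcal/mol is found, and a span of +0.8 kcal/mol to +1.8 kcal/mol for eight of ten; this step is one of the counted; it lies within that span.

Should a further step of the class come up, add 1.4 kcal/mol to the value in the gas phase, and the result estimates that step's barrier in the conductor-like model of toluene; that estimate has a margin of 0.6 kcal/mol, the farthest that the span runs from its median; the margin tells how well the one medium's barrier can stand in for the other's, nothing on the continuum model's accuracy.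

Worked through for this step, 17.4 kcal/mol plus 1.4 kcal/mol equals 18.8 kcal/mol; in the conductor-like model of toluene the calculation finds 19.0 kcal/mol, and that leaves 0.2 kcal/mol, inside the margin; with nothing added the gap would be 1.6 kcal/mol. This step's gas-phase barrier is better taken from ωB97M-V/def2-TZVP, which on the same geometries gives 25.9 kcal/mol.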